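The frontier orbitals open this reading, and the two molecules need their names for that: partner A is `CCO[C:3]1=[CH:2][CH2:12][CH2:4][CH:13]=[C:7]1C`, which bears C2, C3, C4, C7, H12, H4, C12 and C13, and partner B is `[CH:6]#[C:1]Cl`, which bears C1 and C6. The calculation places the HOMO of partner A at -5.4 eV at B3LYP-D3(BJ)/def2-SVP and the LUMO of partner A at -0.4 eV at B3LYP-D3(BJ)/def2-SVP. Partner B has the HOMO of partner B at -7.5 eV at B3LYP-D3(BJ)/def2-SVP and the LUMO of partner B at 0.9 eV at B3LYP-D3(BJ)/def2-SVP. Which way do electrons have to go once the two meet? Pairing the orbitals across the partners, the gap from the HOMO of partner B to the LUMO of partner A at B3LYP-D3(BJ)/def2-SVP, 7.2 eV, is larger than the gap from the HOMO of partner A to the LUMO of partner B at B3LYP-D3(BJ)/def2-SVP, 6.3 eV.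

Now the drawing of the whole change: `CCO[C:3]1=[CH:2][CH2:12][CH2:4][CH:13]=[C:7]1C.Cl[C:1]#[CH:6]>>CCO[c:3]1[cH:2][cH:12][cH:4][cH:13][c:7]1C.Cl[CH:1]=[CH2:6]`. The step drawn here, read from left to right, is a transfer of two hydrogens from a cyclohexadiene to an alkyne, drawn as one step.

Take the ring of partner A atom by atom. It has six carbons, with C3=C2 on one side and C13=C7 on the other, and these two double bonds are linked through C12 and C4, the neighbouring saturated carbons. H12 sits on C12 and H4 sits on C4. The ethoxy group stands on C3 and the methyl group on C7, and neither of those carbons gives up a hydrogen. In partner B, chlorine stands on C1 and C6 carries the hydrogen. Two bonds form, H12-C6 and H4-C1. Two break, H12-C12 and C4-H4. The ring ends up as a benzene ring, and C6-C1, a triple bond as drawn, ends as a double bond. All of this raises practical questions. Does one hydrogen cross ahead of the other? How far has each bond come at the saddle point? And what does the whole thing cost?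

The optimised structure has lengths of 1.57 Å for H12-C6 and 1.53 Å for H4-C1 and 1.23 Å for H12-C12 and 1.23 Å for C4-H4 at the transition state. The two moving hydrogens start out with H12-C12 measuring 1.10 Å at the reactant end of the path and C4-H4 measuring 1.11 Å. Their destination is H12-C6 measuring 1.09 Å at the product end of the path and H4-C1 measuring 1.09 Å.

To put the progress of each bond on one scale: bond orders are Wiberg bond orders in the IAO basis and charges are IAO charges, at B3LYP-D3(BJ)/def2-SVP. On the alkyne side, H12-C6 stands at 29% of its change in bond order at the transition state, and H4-C1 stands at 31% of its change in bond order. On the ring side, H12-C12 stands at 32% of its change in bond order, and C4-H4 stands at 32% of its change in bond order. Along the path H4-C1 and H12-C6 change together, and along the path C4-H4 and H12-C12 change together. Along the path the bonds change in one stage. The four forming and breaking bonds have made 31% of their change in bond order on average at the transition state, and the saddle point is early.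

Which partner actually gives electrons on the way there? Partner A has given up 0.17 e of charge at the transition state, and partner B has taken up 0.17 e of charge at the transition state.

Then comes the price of the step. Here the level is ωB97M-V/def2-TZVP//B3LYP-D3(BJ)/def2-SVP in the gas phase, energies are told in electronic energy and a barrier is measured from the separated molecules, save where something else is named. The climb comes out as a barrier of 33.1 kcal/mol above the separated molecules, in electronic energy at ωB97M-V/def2-TZVP//B3LYP-D3(BJ)/def2-SVP in the gas phase. What does bending each partner into shape cost, and what comes back from their contact? The 20.4 kcal/mol of electronic energy to distort partner A, the 15.7 kcal/mol of electronic energy to distort partner B and the electronic interaction energy of -13.9 kcal/mol between them add up to the barrier of 22.2 kcal/mol in electronic energy above the separated molecules at B3LYP-D3(BJ)/def2-SVP in the gas phase. Where does the step end? It finishes with a reaction energy of -55.8 kcal/mol between the separate, relaxed molecules of the two sides, in electronic energy at ωB97M-V/def2-TZVP//B3LYP-D3(BJ)/def2-SVP in the gas phase.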